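How close can somebody come to the barrier and the transition state of this step with only the structures to go on?

Let us start with what the forecaster could see, and what it could not. The forecaster saw the structures, the bonds that change, the level and the medium. It saw no number of the calculation, so you and I should stand where it stood and read the drawing.

The step as drawn is `CCO/[C:4]([C:2](C)=[O:3])=[C:1](\C)[CH3:5]>>CCO/[C:4](=[C:2](\C)[OH:3])[C:1](C)=[CH2:5]`.

Take the left side first. C4 carries the ethoxy group and is doubly bonded to C1. C1 bears two methyl groups, and one of them is the methyl carbon C5, which holds H5. C4 is also joined to the carbonyl carbon C2, which carries a methyl group and is doubly bonded to O3. Now read the right side the same way. The former H5 sits on O3, C4 and C2 share a double bond, C1 is doubly bonded to C5 and keeps its other methyl group, and the ethoxy group stays on C4. C5 and O3 are the two ends of the chain C5, C1, C4, C2, O3, so H5 crosses from one end of that chain to the other. In the drawing, H5-C5 breaks and H5-O3 forms. C5-C1 and C4-C2 each rise to a double bond, while C1-C4 and C2-O3 each drop to a single bond.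

The step drawn here, read from left to right, is a [1,5] sigmatropic shift of hydrogen from a methyl group, cis to the carbonyl group, to the oxygen of an enone or enal, giving a dienol.

Now follow the forecaster's reasoning with me. The forecaster reasoned that the barrier should come from H5-C5 having to break largely while the whole pi system reorganizes. It reasoned that a migrating hydrogen should be favorable, and that the lone pairs of the oxygen should help the bridging hydrogen. The forecaster expected the ethoxy and methyl groups to polarize the transition state, which should ease the climb. The forecaster reasoned that the enol product should lie above the ketone, and it concluded that the transition state should be late. H5-C5 would then be stretched considerably, and H5-O3 would already be fairly short. It guessed a barrier, a length for each of the two bonds to H5, and a position for the transition state along the path.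

With that laid out, we can turn to the calculation, beginning with a convention. Energies are given in electronic energy at M06-2X/def2-TZVP//B3LYP-D3(BJ)/def2-SVP in the gas phase and a barrier is counted from the minimum at the reactant end of the path, unless something else is named.

For this step the calculation gives a barrier of 31.1 kcal/mol above the minimum at the reactant end of the path, in electronic energy at M06-2X/def2-TZVP//B3LYP-D3(BJ)/def2-SVP in the gas phase. The blind forecast of 35.0 kcal/mol for the barrier in electronic energy above the minimum at the reactant end of the path at M06-2X/def2-TZVP//B3LYP-D3(BJ)/def2-SVP in the gas phase was 3.9 kcal/mol too high. Between the two ends of the profile there is a reaction energy of 11.0 kcal/mol between the minima at the two ends of the path, in electronic energy at M06-2X/def2-TZVP//B3LYP-D3(BJ)/def2-SVP in the gas phase.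

Look next at the saddle point itself, which has a single imaginary frequency of 1719i cm-1. Along the whole route, the path runs in one stage.

The bond that breaks comes next. The calculation starts from H5-C5 measuring 1.10 Å at the reactant end of the path and arrives at H5-C5 measuring 1.41 Å at the transition state. The forecast of 1.42 Å for H5-C5 was 0.01 Å too long, which counts as a hit.

On the oxygen side, the optimised saddle point has H5-O3 measuring 1.22 Å. The forecast of 1.24 Å for H5-O3 was 0.02 Å too long, which counts as a hit. In the dienol the same bond shows H5-O3 measuring 0.97 Å at the product end of the path.

Lengths are one way of looking at the saddle point, and bond orders are another. One convention comes in here: by bond order is meant the Wiberg bond order in the IAO basis, by charge the IAO charge, at B3LYP-D3(BJ)/def2-SVP. For the two bonds to H5, the saddle point carries a bond order of 0.42 for H5-C5 at the transition state and a bond order of 0.44 for H5-O3. The chain between C5 and O3 has a bond order of 1.36 for C5-C1 and a bond order of 1.33 for C4-C2. Beside them stand a bond order of 1.34 for C1-C4 and a bond order of 1.39 for C2-O3.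

Put the two bonds to H5 on a common scale. H5-C5 stands at 57% of its change in bond order, and H5-O3 stands at 53% of its change in bond order. On average the two forming and breaking bonds stand at 55% of their change in bond order, and at the transition state, H5-C5 and H5-O3 are about equally far along.

As for the look of the transition state, the blind forecast that the transition state would be late does not hold: the transition state is central.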